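`[H]/[O+:5]=[C-:8]/[CH:3](N)[C:4](=O)O`

An amino group, a hydrogen and a carboxylic acid group sit on C3 of the reactant, and C3 is bonded to C8, as drawn in `[H]/[O+:5]=[C-:8]/[CH:3](N)[C:4](=O)O>>N/[CH:3]=[C:8](\[OH:5])[C:4](=O)O`. In this step a carbon-carbon bond forms, a carbon-carbon bond breaks, a carbon-carbon single bond becomes a double bond and a carbon-oxygen double bond becomes a single bond; the steps of its class, steps that start from one molecule, taken from a public data set and computed anew, all share this pattern of bonds between the same elements. In the steps of one class the same bonds change and the same ones share an atom; the members have at most 10 non-hydrogen atoms. The reactant is a neutral chain of three carbons. C4 is the carboxyl carbon, with its carbonyl oxygen and its hydroxyl group, and C3 stands between C4 and C8. C8 bears no hydrogen and has two neighbours, C3 and O5, with a double bond to O5. The formal charges stand on these two adjacent atoms: negative on C8 and positive on O5, which also bears a hydrogen. In this step C4-C3 breaks and C4-C8 forms, which transfers the carboxylic acid group from C3 to the neighbouring carbon C8. C8-O5 drops to a single bond, and C8-C3 rises to a double bond. At the saddle point, C3, C4 and C8 form a ring of three atoms, and O5 lies outside it. The product is a neutral alkene: C3 now bears the amino group and a hydrogen, and C8 bears the hydroxyl group and the carboxylic acid group. On geometries from B3LYP-D3(BJ)/def2-SVP throughout: electronic energies in the gas phase, with barriers from the minimum at the reactant end of the path. This step's barrier is 10.2 kcal/mol at M06-2X/def2-TZVP and 11.5 kcal/mol at ωB97M-V/def2-TZVP: it moves by +1.3 kcal/mol. Eight of ten of the 62 steps of its class computed alike show a move between +1.2 kcal/mol and +3.1 kcal/mol, with a median of +1.8 kcal/mol: this step lies inside that span. Add the class's median to a barrier at M06-2X/def2-TZVP: in eight of ten or more of these steps the sum lay within 1.3 kcal/mol of the barrier at ωB97M-V/def2-TZVP; on a next step of the class allow for as much. Taken as it is, this step's barrier at M06-2X/def2-TZVP misses the one at ωB97M-V/def2-TZVP by 1.3 kcal/mol; the class's median added gives a sum of 12.0 kcal/mol, 0.5 kcal/mol away: within the allowance. This step is itself among the 62 steps counted.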